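The ring of atoms in which the bonds change is built from two molecules in this reaction: `C[CH:7]=[N+:5]=[N-:3].C/[N:9]=[CH:8]/CC(F)(F)F>>C[C@H:7]1[N:5]=[N:3][N:9](C)[C@H:8]1CC(F)(F)F`.

As drawn, from left to right, this step is a 1,3-dipolar cycloaddition of a diazo compound to an imine.

What does the diazo compound bring to that ring? The diazo compound `C[CH:7]=[N+:5]=[N-:3]` brings a chain of three atoms: C7, N5 and N3. C7 bears a methyl group and one hydrogen, and a double bond joins it to N5. N5 carries the formal positive charge. A second double bond joins N5 to the terminal atom N3, which carries the formal negative charge.

What does the imine bring? The imine `C/[N:9]=[CH:8]/CC(F)(F)F` brings two atoms, C8 and N9, joined by a double bond. N9 bears a methyl group. C8 bears one hydrogen and a methylene group, and the methylene carbon carries the trifluoromethyl group. The imine has no formal charge as drawn.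

How do the two pieces meet? At the saddle point the five reacting atoms form a ring, running C7, N5, N3, N9, C8 and back to C7.

Which bonds are new? Two bonds form between the molecules. C7-C8 joins the carbon of the diazo compound to the carbon of the imine. N3-N9 joins the terminal nitrogen to the imine nitrogen.

What happens to the bonds already present? C7-N5 drops to a single bond, and C8-N9 drops to a single bond. N5-N3 is drawn as a double bond on both sides of the arrow.

What is new in the product? The product `C[C@H:7]1[N:5]=[N:3][N:9](C)[C@H:8]1CC(F)(F)F` holds a new five-membered ring of two carbons and three nitrogens, and it has no formal charge. C7 and C8 are now stereocentres, each with its one hydrogen. N9 now bears three single bonds, one of them to its methyl group.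

In this class two molecules meet at the saddle point; level, geometries and harmonic frequencies: B3LYP-D3(BJ)/def2-SVP; ideal gases, 298.15 K, 1 atm each; barriers count from the separated molecules. The Gibbs free energy of activation is the electronic barrier plus the changes in zero-point energy and thermal enthalpy, plus the entropy term, which is minus the temperature times the change in entropy. A correction of +14.9 kcal/mol leads from 15.0 kcal/mol in electronic energy to 29.9 kcal/mol in free energy. Two molecules become one unit at the saddle point, so free motion turns into vibration: the entropy term alone comes to +14.0 kcal/mol. Four in five of 54 counted reactions of the class show a correction from +13.8 kcal/mol to +15.8 kcal/mol, median +14.7 kcal/mol; here it lies inside that range. Among these reactions a correction of +14.7 kcal/mol brought the electronic barrier to the one in free energy, within a margin of 1.1 kcal/mol, in at least four cases in five. Here: 29.7 kcal/mol by the sum, 29.9 kcal/mol by the calculation: 0.2 kcal/mol apart, inside the margin.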